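Student: How high is the barrier when `[H]/N=[C:2](\[CH2:8]C)[CH2:9][CH:1]=O` falls apart into `C=C=N` and `CCC=O`, and what does the transition state look like?

Let us start as somebody would who has only the drawings. The forecaster pictured a single motion around a four-membered array of carbon atoms. Here is what the drawings show. The imine carbon C2 carries an ethyl group through C8 and a formylmethyl arm through C9, and C9 is bonded to the aldehyde carbon C1. On the way to the products C8-C2 breaks, C8-C1 forms and C9-C1 breaks. The reacting atoms C8, C2, C9 and C1 form a ring of four atoms at the transition state. The fragment that keeps C2 and C9 leaves as `C=C=N`, and C8 with C1 ends up in `CCC=O`.

From there the forecaster reasoned toward the cost. It reasoned that a saturated carbon would have to bridge two centres with a single pair of electrons. The forecaster thought that an ethyl group would bring no lone pair and no pi system to ease the passage. It expected some help from the aldehyde carbon, which should accept the migrating carbon while its oxygen would take up charge. The forecaster also thought that the cumulated fragment growing at C2 and C9 would serve as a sink for the electrons set free from C9-C1. Weighing these, the forecaster concluded that the barrier should be that of an ordinary alkyl shift made in one motion.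

On the geometry, the forecaster pictured C8 almost symmetrically between C2 and C1, and it expected the new bond to be long at that point. It reasoned that C9-C1 should be stretched yet still in place, since the cumulated fragment would develop completely only once C8 had left C2. With the new bond and the old bonds all thought to be midway, the forecaster judged that the transition state would be central.

Now to the calculation, taking the geometry of the saddle point before anything else. The migrating carbon is the natural place to begin, and the optimised structure has C8-C1 at 1.91 Å at the transition state, against C8-C1 at 1.51 Å at the product end of the path. The blind forecast of 2.15 Å for C8-C1 at the transition state came out 0.24 Å too long. The bond that C8 leaves behind started as C8-C2 at 1.52 Å at the reactant end of the path and appears as C8-C2 at 2.37 Å at the transition state. C8 thus sits closer to C1 than to C2, less symmetrically than the forecaster pictured. Next comes the bond between the arm and the aldehyde carbon, which begins with C9-C1 at 1.51 Å at the reactant end of the path and shows C9-C1 at 1.62 Å at the transition state. About that second distance, the forecast of 2.05 Å for C9-C1 came out 0.43 Å too long.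

Lengths tell only part of how far a bond has come, and bond orders give another view of the same ring. A word on definitions: bond orders are Wiberg bond orders in the IAO basis and charges are IAO charges, at B3LYP-D3(BJ)/def2-SVP. Going round the ring, C8-C2 has covered 80% of the way to its product bond order at the transition state, and C8-C1 has covered 57% of the way to its product bond order. For the remaining breaking bond, C9-C1 has covered 19% of the way to its product bond order. Against the guess that the bonds would all be midway, C8-C2 has gone further and C9-C1 less far. The sequence is stated by the path itself: along the path C8-C2 changes before C9-C1, and along the path C9-C1 lags behind C8-C1. As for the course as a whole, the path runs in one stage. Averaging helps to place the saddle point: on average the three forming and breaking bonds stand at 52% of their change in bond order at the transition state. Regarding the position on the path, the blind forecast that the transition state would be central holds: the transition state is central.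

What is left is your opening question, the height of the climb. For the energies, what follows is electronic energy at ωB97M-V/def2-TZVP on geometries from B3LYP-D3(BJ)/def2-SVP in the gas phase wherever nothing else is named, with each barrier counted from the minimum at the reactant end of the path. Between the two ends the calculation finds a 27.1 kcal/mol reaction energy in electronic energy between the minima at the two ends of the path at ωB97M-V/def2-TZVP//B3LYP-D3(BJ)/def2-SVP in the gas phase. The saddle point itself stands for a 93.2 kcal/mol barrier in electronic energy above the minimum at the reactant end of the path at ωB97M-V/def2-TZVP//B3LYP-D3(BJ)/def2-SVP in the gas phase. The blind forecast of 65.0 kcal/mol for the barrier in electronic energy above the minimum at the reactant end of the path at ωB97M-V/def2-TZVP//B3LYP-D3(BJ)/def2-SVP in the gas phase came out 28.2 kcal/mol too low.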